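`COC(=O)[C:2]1=[CH:8][CH:4]=[CH:1][CH2:9][S:3]1>>COC(=O)[C:2](/[CH:8]=[CH:4]\[CH:1]=[CH2:9])=[S:3]`

`O=[N+]([O-])c1ccc([C:2]2=[CH:8][CH:4]=[CH:1][CH2:9][S:3]2)cc1>>O=[N+]([O-])c1ccc([C:2](/[CH:8]=[CH:4]\[CH:1]=[CH2:9])=[S:3])cc1`

Read from left to right, both reactions drawn here are of one class: each is a six-electron ring opening of a 2H-thiopyran, in which the bond from sulfur to the saturated ring carbon breaks, to an open-chain thiocarbonyl compound with a cis middle double bond.

The single change between the two structures is the group on C2: the methoxycarbonyl member carries an ester group there, joined through its carbonyl carbon, and the 4-nitrophenyl member carries a benzene ring, joined through one ring carbon, with a nitro group on the ring carbon opposite. Everything else in the drawings is the same. Each starting molecule is a ring of six atoms, five carbons and one sulfur, with two carbon-carbon double bonds. Going round from the sulfur, S3 is bonded to C2, C2 is double-bonded to C8, C8 is single-bonded to C4, C4 is double-bonded to C1, C1 is single-bonded to the methylene carbon C9, and C9 is bonded to S3. No bond forms in either reaction. The one bond that breaks is S3-C9, and the ring opens there. Along the chain, S3-C2, C4-C8 and C9-C1 each rise to a double bond, while C8-C2 and C1-C4 each drop to a single bond. The changed group stands on neither end of S3-C9: its carbon neighbour C2 is next to S3, and C2 is an atom of both S3-C2 and C8-C2. Each product is an open chain of five carbons, with sulfur on C2 at one end and the methylene carbon C9 at the other.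

Electronic energy and the gas phase apply to every barrier here; the energies at both levels rest on the geometries optimised at B3LYP-D3(BJ)/def2-SVP; for either member a barrier is the height above the reactant at its lowest located minimum; which barrier is the lower is said only for gaps over 1.0 kcal/mol.

The methoxycarbonyl member comes to a barrier of 34.7 kcal/mol at M06-2X/def2-TZVP, the 4-nitrophenyl member to one of 32.4 kcal/mol: the two lie 2.3 kcal/mol apart, and the 4-nitrophenyl member has the lower barrier.

At ωB97M-V/def2-TZVP one finds a barrier of 35.8 kcal/mol for the methoxycarbonyl member and of 33.0 kcal/mol for the 4-nitrophenyl member; the 4-nitrophenyl member's is the lower by 2.8 kcal/mol.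

The methoxycarbonyl member's barrier moves by +1.1 kcal/mol from M06-2X/def2-TZVP to ωB97M-V/def2-TZVP, the 4-nitrophenyl member's by +0.6 kcal/mol; the gap between the two, counted as the 4-nitrophenyl member's barrier less the methoxycarbonyl member's, changes from -2.3 kcal/mol to -2.8 kcal/mol, by 0.5 kcal/mol.

Over 263 counted pairs, made of 242 reactions of this class, a barrier's move has a median size of 1.2 kcal/mol, a gap's move one of 0.2 kcal/mol, and eight of ten gaps move by no more than 0.4 kcal/mol; 154 of the pairs have a gap that is called at M06-2X/def2-TZVP: at ωB97M-V/def2-TZVP the order is kept in 148 of these, turned round in none and too close to call in 6; the count takes in this pair too.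

Where a further pair of the class comes in, take the gap at M06-2X/def2-TZVP as the estimate of the gap at ωB97M-V/def2-TZVP, usually to within 0.4 kcal/mol; the barriers themselves move at least twice as far: 1.2 kcal/mol in the median against 0.2 kcal/mol; these numbers are on the change of level alone, not on how true either level is.

Worked on this pair: a move of 0.5 kcal/mol, beyond the allowance of 0.4 kcal/mol; the pair's order holds: the 4-nitrophenyl member has the lower barrier at M06-2X/def2-TZVP and at ωB97M-V/def2-TZVP.

How often such an estimate holds was counted on some computed cases of the class; for further cases it may hold less often.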